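Student: When people quote the barrier of this step, which number do they mean?

Tutor: Let us start from the drawing: `Cl[C:8]#[N+:6][N-:5]c1ccccc1.Clc1ccc([C:1]#[CH:4])cc1>>Clc1ccc(-[c:1]2[n:5](-c3ccccc3)[n:6][c:8](Cl)[cH:4]2)cc1`. C8 carries a chlorine, N5 carries a phenyl ring, C1 carries a chlorophenyl ring, and C4 carries a hydrogen. In the product C8-C4 and N5-C1 are new bonds, and they close a ring of five atoms. The step drawn here, read from left to right, is a 1,3-dipolar cycloaddition of a nitrile imine to an alkyne.

Before any calculation, a forecaster looked at these structures. The forecaster reasoned that the chlorine on C8 and the chlorophenyl ring would withdraw electrons mildly. It reasoned that the pairing would be weakly polarized. The forecaster judged the alkyne a weaker partner than an alkene. The forecaster concluded that these points should fix the height of the barrier. The forecaster argued that the dipole would start high in energy. It expected two new sigma bonds and an aromatic ring in conjugation with both aryl groups to make the step strongly downhill.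

Now we need a convention: unless something else is named, an energy here is an electronic energy at ωB97M-V/def2-TZVP on geometries from B3LYP-D3(BJ)/def2-SVP in the gas phase, and a barrier is counted from the separated molecules. Counted that way, the calculation arrives at a 2.7 kcal/mol barrier in electronic energy above the separated molecules at ωB97M-V/def2-TZVP//B3LYP-D3(BJ)/def2-SVP in the gas phase. The blind forecast of 12.0 kcal/mol for the barrier in electronic energy above the separated molecules at ωB97M-V/def2-TZVP//B3LYP-D3(BJ)/def2-SVP in the gas phase came out 9.3 kcal/mol too high.

That is one number for the saddle point, and the same saddle point carries others. With zero-point energy we have a 3.1 kcal/mol barrier in electronic energy with zero-point energy above the separated molecules at ωB97M-V/def2-TZVP//B3LYP-D3(BJ)/def2-SVP in the gas phase. Enthalpy comes next, with a 3.0 kcal/mol barrier in enthalpy above the separated molecules at ωB97M-V/def2-TZVP//B3LYP-D3(BJ)/def2-SVP in the gas phase.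

The free energy of activation is the free energy of the saddle point minus that of the starting state, with thermal and entropy terms included. The harmonic treatment gives a 15.7 kcal/mol barrier in free energy (harmonic, 1 atm) above the separated molecules at ωB97M-V/def2-TZVP//B3LYP-D3(BJ)/def2-SVP in the gas phase. Treating the low modes after Grimme, we reach a 17.0 kcal/mol barrier in free energy (low modes after Grimme, 1 atm) above the separated molecules at ωB97M-V/def2-TZVP//B3LYP-D3(BJ)/def2-SVP in the gas phase. Changing the standard state brings a 13.8 kcal/mol barrier in free energy (harmonic, 1 M) above the separated molecules at ωB97M-V/def2-TZVP//B3LYP-D3(BJ)/def2-SVP in the gas phase and a 15.1 kcal/mol barrier in free energy (low modes after Grimme, 1 M) above the separated molecules at ωB97M-V/def2-TZVP//B3LYP-D3(BJ)/def2-SVP in the gas phase.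

Next, where does the count begin? The two partners also form a complex, and that minimum is a starting point of its own. From there the calculation has a 9.9 kcal/mol barrier in electronic energy above the complex of the two partners at ωB97M-V/def2-TZVP//B3LYP-D3(BJ)/def2-SVP in the gas phase. The low-mode free energy from the same start stands at a 10.9 kcal/mol barrier in free energy (low modes after Grimme, 1 atm) above the complex of the two partners at ωB97M-V/def2-TZVP//B3LYP-D3(BJ)/def2-SVP in the gas phase.

How far apart do the two zeros lie? Counted from the complex of the two partners the barrier in electronic energy at B3LYP-D3(BJ)/def2-SVP in the gas phase is 9.2 kcal/mol higher than counted from the separated molecules. The depth of the complex is no sharp number here: in a double-zeta basis close partners borrow each other's basis functions, and that lowers both the complex and the transition state by a few kcal/mol against the separated molecules.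

That leaves where the step leads. The geometry level finds a -102.4 kcal/mol reaction energy in electronic energy between the minima at the two ends of the path at B3LYP-D3(BJ)/def2-SVP in the gas phase. The path ends with a -108.9 kcal/mol reaction energy in electronic energy between the minima at the two ends of the path at ωB97M-V/def2-TZVP//B3LYP-D3(BJ)/def2-SVP in the gas phase. The separated molecules show a -116.1 kcal/mol reaction energy in electronic energy between the separate, relaxed molecules of the two sides at ωB97M-V/def2-TZVP//B3LYP-D3(BJ)/def2-SVP in the gas phase. The blind forecast of -72.0 kcal/mol for the reaction energy in electronic energy between the separate, relaxed molecules of the two sides at ωB97M-V/def2-TZVP//B3LYP-D3(BJ)/def2-SVP in the gas phase came out 44.1 kcal/mol too high.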